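The step `C/[N+:2]([O-:5])=[CH:3]/c1ccccc1Cl.C[C:6]#[C:8]C(F)F>>C[N:2]1[O:5][C:8](C(F)F)=[C:6](C)[C@H:3]1c1ccccc1Cl` has to make two bonds, C3-C6 and O5-C8. The drawing marks no bond as broken outright: C3-N2 drops to a single bond, and C6-C8, triple on the left, stands double on the right. The step drawn here, read from left to right, is a 1,3-dipolar cycloaddition of a nitrone to an alkyne. In the product, N2, O5, C8, C6 and C3 make up a ring of five atoms, with the difluoromethyl group on C8, the methyl group on C6 and the chlorophenyl ring on C3. At the saddle point the reacting atoms form a ring of five atoms. That saddle point and the minima on both sides were optimised at B3LYP-D3(BJ)/def2-SVP, and each other level discussed here is a single point on those structures. Two questions stay open. How high does the barrier stand at each level, and how far apart do the levels place it? What reaction energy does each level assign to the step?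

The level is B3LYP-D3(BJ)/def2-SVP in the gas phase, the energies are given in electronic energy and a barrier is counted from the complex of the two partners, unless something else is named. The shifts come before the barriers themselves, and each one starts from the geometry's own level. One level has a functional of its own. Going from B3LYP-D3(BJ)/def2-SVP to M06-2X/6-311+G(d,p)//B3LYP-D3(BJ)/def2-SVP, in electronic energy in the gas phase, raises the barrier, counted from the complex of the two partners, by 1.6 kcal/mol. Two levels then share a second functional and differ in basis set, with the smaller basis set taken first. Going from B3LYP-D3(BJ)/def2-SVP to PBE0-D3(BJ)/def2-SVP//B3LYP-D3(BJ)/def2-SVP, in electronic energy in the gas phase, lowers the barrier, counted from the complex of the two partners, by 2.2 kcal/mol. Its partner on the other basis set comes next: going from B3LYP-D3(BJ)/def2-SVP to PBE0-D3(BJ)/def2-TZVP//B3LYP-D3(BJ)/def2-SVP, in electronic energy in the gas phase, moves the barrier, counted from the complex of the two partners, by 0.6 kcal/mol: the two values count as about the same. The last two levels share a third functional, with the basis sets in the same order. Going from B3LYP-D3(BJ)/def2-SVP to ωB97X-D/def2-SVP//B3LYP-D3(BJ)/def2-SVP, in electronic energy in the gas phase, raises the barrier, counted from the complex of the two partners, by 1.4 kcal/mol. Its partner on the other basis set closes the series: going from B3LYP-D3(BJ)/def2-SVP to ωB97X-D/def2-TZVP//B3LYP-D3(BJ)/def2-SVP, in electronic energy in the gas phase, raises the barrier, counted from the complex of the two partners, by 3.7 kcal/mol.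

The barriers themselves now stand in one list, with the geometry's own level at its head. Keeping the structures of the saddle point and of the minima on both sides as B3LYP-D3(BJ)/def2-SVP gave them, the barrier in electronic energy above the complex of the two partners in the gas phase is 21.7 kcal/mol at B3LYP-D3(BJ)/def2-SVP, 23.3 kcal/mol at M06-2X/6-311+G(d,p), 19.5 kcal/mol at PBE0-D3(BJ)/def2-SVP, 21.1 kcal/mol at PBE0-D3(BJ)/def2-TZVP, 23.1 kcal/mol at ωB97X-D/def2-SVP and 25.4 kcal/mol at ωB97X-D/def2-TZVP.

The reaction energies take the same order of levels. The geometry's own level and the first single point give a -32.0 kcal/mol reaction energy between the minima at the two ends of the path, in electronic energy at B3LYP-D3(BJ)/def2-SVP in the gas phase and a -36.0 kcal/mol reaction energy between the minima at the two ends of the path, in electronic energy at M06-2X/6-311+G(d,p)//B3LYP-D3(BJ)/def2-SVP in the gas phase. The two levels built on the second functional give a -40.2 kcal/mol reaction energy between the minima at the two ends of the path, in electronic energy at PBE0-D3(BJ)/def2-SVP//B3LYP-D3(BJ)/def2-SVP in the gas phase and a -37.5 kcal/mol reaction energy between the minima at the two ends of the path, in electronic energy at PBE0-D3(BJ)/def2-TZVP//B3LYP-D3(BJ)/def2-SVP in the gas phase. The two built on the third give a -39.5 kcal/mol reaction energy between the minima at the two ends of the path, in electronic energy at ωB97X-D/def2-SVP//B3LYP-D3(BJ)/def2-SVP in the gas phase and a -35.5 kcal/mol reaction energy between the minima at the two ends of the path, in electronic energy at ωB97X-D/def2-TZVP//B3LYP-D3(BJ)/def2-SVP in the gas phase.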